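`COC/[CH:5]=[CH:9]/[CH:2]=[CH2:3].FC(F)[CH:6]=[O:7]`

We start at the board with the ring of six reacting atoms, C3, C2, C9, C5, O7 and C6, which we read out of the reaction `COC/[CH:5]=[CH:9]/[CH:2]=[CH2:3].FC(F)[CH:6]=[O:7]>>COC[C@H:5]1[CH:9]=[CH:2][CH2:3][C@@H:6](C(F)F)[O:7]1`.

The step drawn here, read from left to right, is a hetero-Diels-Alder reaction of a diene with a heterodienophile.

Let us follow the ring around. C3 is the methylene end of the chain, and C6 is the carbonyl carbon that carries the difluoromethyl group. C3-C6 forms. At the other end, C5 carries the methoxymethyl arm, and C5-O7 forms. Two bonds form, then, and they close a six-membered ring containing one oxygen atom. Inside that ring, C2-C9 rises to a double bond. C3-C2 drops to a single bond, C9-C5 drops to a single bond, and C6-O7 drops to a single bond. The saddle point between the two ends of this path is endo, with the difluoromethyl group as the reference group.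

Now we have one saddle point and several questions about it. How high is the barrier? From which zero do we count it? How far does the number move when the method changes and the structures stay put? And what happens when a continuum surrounds those structures?

Before any energy goes on the board, we settle our terms: here the level is ωB97M-V/def2-TZVP//B3LYP-D3(BJ)/def2-SVP in the gas phase, energies are told in electronic energy and a barrier is measured from the separated molecules, save where something else is named. For our saddle point, the calculation gives a 15.0 kcal/mol barrier in electronic energy above the separated molecules at ωB97M-V/def2-TZVP//B3LYP-D3(BJ)/def2-SVP in the gas phase.

Next we move our zero to the minimum at the reactant end of the path, where the two partners lie together. From this new starting point, the same saddle point carries a 16.2 kcal/mol barrier in electronic energy above the complex of the two partners at ωB97M-V/def2-TZVP//B3LYP-D3(BJ)/def2-SVP in the gas phase.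

How far apart do the two zeros lie? Counted from the complex of the two partners the barrier in electronic energy at B3LYP-D3(BJ)/def2-SVP in the gas phase is 4.0 kcal/mol higher than counted from the separated molecules. One caution: in a basis of this size each partner borrows the other's basis functions once the two are close, which lowers the complex and the transition state by a few kcal/mol against the separated molecules (basis-set superposition).

Now we leave the zero alone and change only the method. Keeping the structures of the saddle point and of the minima on both sides as B3LYP-D3(BJ)/def2-SVP gave them, the barrier in electronic energy above the separated molecules in the gas phase is 8.4 kcal/mol at B3LYP-D3(BJ)/def2-SVP, 12.9 kcal/mol at M06-2X/6-311+G(d,p), 10.8 kcal/mol at PBE0-D3(BJ)/def2-TZVP and 15.0 kcal/mol at ωB97M-V/def2-TZVP. We then take each shift in turn against the method that produced the geometries. From B3LYP-D3(BJ)/def2-SVP to M06-2X/6-311+G(d,p)//B3LYP-D3(BJ)/def2-SVP the barrier, counted from the separated molecules, rises by 4.5 kcal/mol; both barriers are in electronic energy in the gas phase. From B3LYP-D3(BJ)/def2-SVP to PBE0-D3(BJ)/def2-TZVP//B3LYP-D3(BJ)/def2-SVP the barrier, counted from the separated molecules, rises by 2.4 kcal/mol; both barriers are in electronic energy in the gas phase.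

The medium comes last, with two solvents and two continuum models for each. With the first solvent, the barrier, counted from the separated molecules, moves by 0.6 kcal/mol on the way from the gas phase into a conductor-like polarizable continuum model of acetonitrile, at B3LYP-D3(BJ)/def2-SVP, in electronic energy: the two values count as about the same. With the other model of that solvent, the barrier, counted from the separated molecules, moves by 0.5 kcal/mol on the way from the gas phase into the SMD (solvation model based on density) continuum model of acetonitrile, at B3LYP-D3(BJ)/def2-SVP, in electronic energy: the two values count as about the same. Turning to the second solvent, the barrier, counted from the separated molecules, moves by 0.3 kcal/mol on the way from the gas phase into a conductor-like polarizable continuum model of toluene, at B3LYP-D3(BJ)/def2-SVP, in electronic energy: the two values count as about the same. With its other model, the barrier, counted from the separated molecules, moves by 0.5 kcal/mol on the way from the gas phase into the SMD (solvation model based on density) continuum model of toluene, at B3LYP-D3(BJ)/def2-SVP, in electronic energy: the two values count as about the same.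

Where does the step lead?

The path has a -31.5 kcal/mol reaction energy in electronic energy between the minima at the two ends of the path at B3LYP-D3(BJ)/def2-SVP in the gas phase.

The path has a -32.7 kcal/mol reaction energy in electronic energy between the minima at the two ends of the path at ωB97M-V/def2-TZVP//B3LYP-D3(BJ)/def2-SVP in the gas phase.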